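How does the reaction `CO[C:2](=[CH2:5])/[CH:1]=[CH:8]/COC/[CH:9]=[CH:4]/Cl>>CO[C:2]1=[CH:1][C@@H:8]2COC[C@H:9]2[C@H:4](Cl)[CH2:5]1` run, bond by bond, and how high is its barrier?

A methoxy group sits on C2 and a chlorine on C4, while C5 is a bare methylene end. C1 carries only hydrogen and joins C2 to C8. C8 and C9 each carry a methylene group, and an oxygen between these two methylene groups links them into a tether. C5-C2, C1-C8 and C4-C9 are drawn double in the reactant. C5-C4 and C8-C9 form as new bonds. C5-C2, C1-C8 and C4-C9 each drop to a single bond, and C2-C1 rises to a double bond. The product as drawn holds a six-membered carbon ring fused to a five-membered ring with one oxygen.

As drawn, from left to right, this step is an intramolecular Diels-Alder reaction.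

The forecaster reasoned that the methoxy group on C2 would make the diene only modestly electron rich. It thought that the chlorine on C4 would leave the alkene close to an ordinary one. The forecaster concluded that the electronic match would be weak, so the barrier should sit somewhat above that of a strongly polarised pair. The tether was thought to hold C8 and C9 close from the outset, so C8-C9 should change before C5-C4. Both bonds would form in one event through a single transition state. That transition state should lie near the middle of the path. The path should run in one stage.

The setting, unless another is named: electronic energy, B3LYP-D3(BJ)/def2-SVP, the gas phase, with a barrier measured from the minimum at the reactant end of the path. By bond order is meant the Wiberg bond order in the IAO basis.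

The atoms to watch are C5 and C4, then C8 and C9. At 1% of the stretch of the path in which the bonds change, the electronic energy at B3LYP-D3(BJ)/def2-SVP in the gas phase is 12.3 kcal/mol above the minimum at the reactant end of the path, with C5-C4 at 2.81 Å (bond order 0.05), C8-C9 at 2.58 Å (0.06).

Where does the transition state lie? 47% of the stretch of the path in which the bonds change lies before the transition state. The blind forecast that the transition state would be central does not hold: at the transition state the two forming bonds stand, on average, at 36% of their change in bond order; under 40% counts as early and over 60% as late, so it is early; the per cent of the stretch measures something else, the place on the way.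

How high is the barrier? The calculation gives a 30.1 kcal/mol barrier at ωB97M-V/def2-TZVP//B3LYP-D3(BJ)/def2-SVP in the gas phase, in electronic energy, above the minimum at the reactant end of the path. Beside it stands a 23.8 kcal/mol barrier at B3LYP-D3(BJ)/def2-SVP in the gas phase, in electronic energy, above the minimum at the reactant end of the path. The blind forecast of 24.0 kcal/mol for the barrier in electronic energy above the minimum at the reactant end of the path at B3LYP-D3(BJ)/def2-SVP in the gas phase turned out 0.2 kcal/mol too high, which counts as a hit.

And do C5-C4 and C8-C9 change together or one after the other? C8-C9 and C5-C4 are about equally far along at the transition state. C5-C4 reaches half of its change at 55% of the stretch of the path in which the bonds change, and C8-C9 reaches half of its change at 56% of that stretch. Concerning the sequence, the blind forecast that C8-C9 would change before C5-C4 along the path stays open: the calculation does not settle it.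

Now look again at C5-C4 and C8-C9. At 51% of the stretch of the path in which the bonds change, the electronic energy at B3LYP-D3(BJ)/def2-SVP in the gas phase is 23.5 kcal/mol above the minimum at the reactant end of the path, with C5-C4 at 2.24 Å (bond order 0.42), C8-C9 at 2.13 Å (0.40). The path goes on beyond the point at 51% of that stretch: the energy there is still 57.4 kcal/mol above the minimum at the product end of the path. The step has a -33.9 kcal/mol reaction energy at B3LYP-D3(BJ)/def2-SVP in the gas phase, in electronic energy, between the minima at the two ends of the path.

How many stages does the path have? The blind forecast that the path would run in one stage holds: the path has a single stage.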